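Start with what the drawing itself can vouch for: `C[S@@+:1]([CH2-:8])[CH2:2][CH2:5]c1ccc(C(F)(F)F)cc1>>C[S:1][CH3:8].FC(F)(F)c1ccc([CH:5]=[CH2:2])cc1`. On the left, S1 carries a positive formal charge and holds three carbons: a methyl group, C8 with a negative formal charge, and C2. C2 is joined to C5, and C5 bears H5 and a benzene ring with a trifluoromethyl group in the para position. On the right stand two neutral molecules, a sulfide in which S1 keeps C8 and the methyl group, and a styrene. Which bonds must change? H5-C8 forms, while H5-C5 and C2-S1 break, and C5-C2 rises to a double bond.

As drawn, from left to right, this step is an alpha',beta elimination of a free sulfonium ylide over five centres, the ylide carbon taking the beta hydrogen, giving an alkene and a sulfide.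

What could one claim from structures alone? The forecaster reasoned that C8 would act as a strong base, so proton transfer to it should be easy. The forecaster reasoned that the ring would delocalise the charge developing on C5, and that the trifluoromethyl group would make H5 more acidic. The forecaster judged the sulfonium centre a good leaving group. The forecaster assumed that the cyclic arrangement would force a non-linear proton transfer, and it thought that this would cost some energy. For the overall change, the forecaster reasoned that a charge-separated species would become two neutral closed-shell molecules, and it expected the conjugated alkene to add further stabilisation.

Those are arguments, and a sceptic asks for heights. What exactly is being measured? Unless something else is named, an energy here is an electronic energy at ωB97M-V/def2-TZVP on geometries from B3LYP-D3(BJ)/def2-SVP in the gas phase, and a barrier is counted from the reactant at its lowest located minimum.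

On that footing, the calculation arrives at a barrier in electronic energy above the reactant at its lowest located minimum at ωB97M-V/def2-TZVP//B3LYP-D3(BJ)/def2-SVP in the gas phase that comes to 16.4 kcal/mol. Concerning the height of the climb, the blind forecast of 22.0 kcal/mol for the barrier in electronic energy above the reactant at its lowest located minimum at ωB97M-V/def2-TZVP//B3LYP-D3(BJ)/def2-SVP in the gas phase lies 5.6 kcal/mol over the calculated value.

Is a bare electronic value the right quantity to quote? Vibrations are the next thing to ask about, and the step shows a barrier in electronic energy with zero-point energy above the reactant at its lowest located minimum at ωB97M-V/def2-TZVP//B3LYP-D3(BJ)/def2-SVP in the gas phase that comes to 14.2 kcal/mol. Heat content is the next question, and here the saddle point stands at a barrier in enthalpy above the reactant at its lowest located minimum at ωB97M-V/def2-TZVP//B3LYP-D3(BJ)/def2-SVP in the gas phase that comes to 13.7 kcal/mol. Free energy comes after that, with a barrier in free energy (harmonic, 1 atm) above the reactant at its lowest located minimum at ωB97M-V/def2-TZVP//B3LYP-D3(BJ)/def2-SVP in the gas phase that comes to 14.7 kcal/mol. How much hangs on the handling of the low modes? The answer is a barrier in free energy (low modes after Grimme, 1 atm) above the reactant at its lowest located minimum at ωB97M-V/def2-TZVP//B3LYP-D3(BJ)/def2-SVP in the gas phase that comes to 14.6 kcal/mol.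

The standard state of a free energy names the concentration or pressure at which each species is taken to stand. With that reference changed, the step carries a barrier in free energy (low modes after Grimme, 1 M) above the reactant at its lowest located minimum at ωB97M-V/def2-TZVP//B3LYP-D3(BJ)/def2-SVP in the gas phase that comes to 14.6 kcal/mol.

Which minimum serves as the zero? The path has a minimum of its own at the reactant end. Here the step shows a barrier in electronic energy above the minimum at the reactant end of the path at ωB97M-V/def2-TZVP//B3LYP-D3(BJ)/def2-SVP in the gas phase that comes to 16.3 kcal/mol.

Where does the step lead?

The separated products give a reaction energy of -28.1 kcal/mol in electronic energy between the separate, relaxed molecules of the two sides at ωB97M-V/def2-TZVP//B3LYP-D3(BJ)/def2-SVP in the gas phase. The blind forecast of -30.0 kcal/mol for the reaction energy in electronic energy between the separate, relaxed molecules of the two sides at ωB97M-V/def2-TZVP//B3LYP-D3(BJ)/def2-SVP in the gas phase lies 1.9 kcal/mol under the calculated value and counts as a hit. The path shows a reaction energy of -32.9 kcal/mol in electronic energy between the minima at the two ends of the path at ωB97M-V/def2-TZVP//B3LYP-D3(BJ)/def2-SVP in the gas phase. Another count stands at a reaction energy of -39.3 kcal/mol in electronic energy between the minima at the two ends of the path at B3LYP-D3(BJ)/def2-SVP in the gas phase.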